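`C=C[C:4]#[N+:1][O-:8].CO[C:5]#[CH:6]`

One position varies here: the group on C4. I try five groups there: vinyl in `C=CC#[N+][O-]`, 3-cyanophenyl in `N#Cc1cccc(C#[N+][O-])c1`, cyclopropyl in `[O-][N+]#CC1CC1`, isopropyl in `CC(C)C#[N+][O-]`, and trimethylsilyl in `C[Si](C)(C)C#[N+][O-]`. All five meet the same partner, `C#COC`. I fix the common frame before anything else, and I write out the vinyl case with its labels: `C=C[C:4]#[N+:1][O-:8].CO[C:5]#[CH:6]>>C=C[c:4]1[n:1][o:8][cH:6][c:5]1OC`.

Now I read it. On the left, C4 carries the varied group and a triple bond to N1. N1 bears the formal plus charge and O8 the formal minus charge. In the shared partner, C5 carries the methoxy group, C6 carries a hydrogen, and a triple bond joins the two. On the right stands a ring of five atoms: C4, N1, O8, C6, C5. Three of those come from one reactant and two from the other. So two new bonds are needed. C4-C5 forms. O8-C6 forms. Neither reactant loses an atom, and the drawing marks no bond as broken. At the transition state the reacting atoms form a ring of five atoms in every case. That frame is settled.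

Next, what differs. The varied group is attached directly to C4, a reacting atom. In the product it stands on the ring, on the atom bonded to C5, and C5 bears the methoxy group. I sort the groups by the atom that bonds to C4. Four groups put a carbon there. Trimethylsilyl puts a silicon there, and that silicon carries three methyl groups. Among the four carbon groups I see two pairs. Vinyl and 3-cyanophenyl attach through an unsaturated carbon: one in a carbon-carbon double bond, the other in a benzene ring. In that ring, one ring atom lies between the carbon bearing the cyano group and the carbon bonded to C4. Cyclopropyl and isopropyl attach through a saturated carbon: one in a three-membered ring, the other bearing two methyl groups. So I have three groupings to keep apart.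

The drawings stop here. They hold no energies. I have two questions now. How high is the climb to the transition state for each group? And which other quantity changes from group to group along with that climb? I take them in turn, one quantity at a time.

Energies come in here. Unless something else is named, an energy here is an electronic energy at ωB97M-V/def2-TZVP on geometries from B3LYP-D3(BJ)/def2-SVP in the gas phase and a barrier is counted from the separated molecules.

I begin with the pair attached through an unsaturated carbon. The calculation has it that the barrier in electronic energy above the separated molecules at ωB97M-V/def2-TZVP//B3LYP-D3(BJ)/def2-SVP in the gas phase for the vinyl member, 16.0 kcal/mol, and that for the 3-cyanophenyl member, 15.1 kcal/mol, are about the same.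

Now the pair attached through a saturated carbon. Here the computed result is that the barrier in electronic energy above the separated molecules at ωB97M-V/def2-TZVP//B3LYP-D3(BJ)/def2-SVP in the gas phase for the cyclopropyl member, 15.0 kcal/mol, and that for the isopropyl member, 14.6 kcal/mol, are about the same.

Then the silicon case. In the calculation, the highest barrier in electronic energy above the separated molecules at ωB97M-V/def2-TZVP//B3LYP-D3(BJ)/def2-SVP in the gas phase in the series is 19.6 kcal/mol, for the trimethylsilyl member.

Across the five groups I note a range of 5.0 kcal/mol between the lowest and the highest value of the barrier in electronic energy above the separated molecules at ωB97M-V/def2-TZVP//B3LYP-D3(BJ)/def2-SVP in the gas phase in the series.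

I have the barriers. I move on to the quantities that may go with them, and I start at the far end of the path. Does the reaction energy change along with the barrier? Computed for the five reactions, in rising order of the reaction energy in electronic energy between the separate, relaxed molecules of the two sides at ωB97M-V/def2-TZVP//B3LYP-D3(BJ)/def2-SVP in the gas phase: the 3-cyanophenyl member, -89.3 kcal/mol; the vinyl member, -87.7 kcal/mol, and the cyclopropyl member, -87.6 kcal/mol, and the isopropyl member, -87.4 kcal/mol, about the same; the trimethylsilyl member, -73.4 kcal/mol.

I leave the products now and go to the transition state. I need the terms for that. The charges are IAO charges and the bond orders are of Wiberg's kind, in the IAO basis, at B3LYP-D3(BJ)/def2-SVP.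

Where on the path does the saddle point stand? For this series, the transition state is early in all five members.

How far have the two new bonds come in each case? I take the silicon case to begin with: on average the two forming bonds stand at 23% of their change in bond order at the transition state of the trimethylsilyl member. I go on to the unsaturated pair: on average the two forming bonds stand at 20% of their change in bond order at the transition state of the vinyl member, and on average the two forming bonds stand at 20% of their change in bond order at the transition state of the 3-cyanophenyl member. I finish with the saturated pair: on average the two forming bonds stand at 20% of their change in bond order at the transition state of the isopropyl member, and on average the two forming bonds stand at 19% of their change in bond order at the transition state of the cyclopropyl member.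

That covers progress. The next question is how evenly the two new bonds come along. The optimised structures carry a synchronicity of 0.91 at the transition state of the 3-cyanophenyl member, a synchronicity of 0.88 at the transition state of the cyclopropyl member and a synchronicity of 0.87 at the transition state of the isopropyl member. The remaining two carry a synchronicity of 0.87 at the transition state of the vinyl member and a synchronicity of 0.87 at the transition state of the trimethylsilyl member.

One quantity is left to me, and it sits at the atom that holds the varied group. What charge does C4 carry at the saddle point in each case? Set side by side, in rising order of the charge on C4 at the transition state: the trimethylsilyl member, -0.26 e; the 3-cyanophenyl member, 0.02 e, and the cyclopropyl member, 0.03 e, and the isopropyl member, 0.03 e, and the vinyl member, 0.04 e, about the same.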